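Student: What happens when this sulfine meets this alkyne, and how high is the barrier?

Tutor: Start with what the drawing shows, and let us take it slowly. The step as drawn is `COC(=O)[C:7](C(=O)OC)=[S+:2][O-:5].FC(F)(F)[C:3]#[CH:1]>>COC(=O)[C:7]1(C(=O)OC)[S:2][O:5][C:3](C(F)(F)F)=[CH:1]1`. On the left, C7 carries two methyl ester groups and is doubly bonded to S2. S2 bears a formal positive charge and holds O5, which bears a formal negative charge. In the alkyne, C1 carries a hydrogen, C3 carries the trifluoromethyl group, and C1-C3 is a triple bond.

As drawn, from left to right, this step is a 1,3-dipolar cycloaddition of a sulfine (a thiocarbonyl oxide) to an alkyne.

Now compare the right side with the left. Two bonds form, C7-C1 and O5-C3. C7-S2 drops to a single bond. C1-C3 is a double bond on the right. The product holds a five-membered ring, with C7, S2, O5, C3 and C1 in that order around it. C7 keeps both ester groups, C3 keeps the trifluoromethyl group, C1 keeps its hydrogen, and S2 stands between C7 and O5. The right side carries neither formal charge.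

Everything so far comes from the drawing alone. For the path itself we turn to the calculation. Throughout, the level is B3LYP-D3(BJ)/def2-SVP in the gas phase, the energies are given in electronic energy and a barrier is counted from the complex of the two partners, unless something else is named. Likewise, by bond order is meant the Wiberg bond order in the IAO basis.

Now follow the path from the reactant end. Where does the transition state lie? 40% of the stretch of the path in which the bonds change lies before the transition state. And how far have the bond changes come at that saddle point? Judged by how far the bond changes have come at the transition state, 30% on average (under 40% early, over 60% late), the transition state is early; the per cent of the stretch says where it lies on the way, which is another measure. The path has a single stage.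

Look now at the pairs C7-C1 and O5-C3. 40% of the way along the stretch of the path in which the bonds change, the electronic energy at B3LYP-D3(BJ)/def2-SVP in the gas phase lies 18.5 kcal/mol above the complex of the two partners; C7-C1 measures 2.24 Å (bond order 0.31), O5-C3 measures 2.09 Å (0.31).

How high is the barrier? The calculation gives an 18.5 kcal/mol barrier above the complex of the two partners, in electronic energy at B3LYP-D3(BJ)/def2-SVP in the gas phase. Beside that figure stands a 26.4 kcal/mol barrier above the complex of the two partners, in electronic energy at ωB97M-V/def2-TZVP//B3LYP-D3(BJ)/def2-SVP in the gas phase.

Then take the same two pairs, C7-C1 and O5-C3, once more. 98% of the way along the stretch of the path in which the bonds change, the electronic energy at B3LYP-D3(BJ)/def2-SVP in the gas phase lies 36.6 kcal/mol below the complex of the two partners; C7-C1 measures 1.63 Å (bond order 0.93), O5-C3 measures 1.40 Å (1.03).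

In the calculation, at 98% of that stretch the path is not yet at its end: the energy there lies 23.3 kcal/mol above the minimum at the product end of the path. The computed step has a -59.9 kcal/mol reaction energy between the minima at the two ends of the path, in electronic energy at B3LYP-D3(BJ)/def2-SVP in the gas phase. A basis as small as def2-SVP describes oxidised sulfur poorly. On the same geometries the more reliable ωB97M-V/def2-TZVP gives this step a reaction energy of -52.3 kcal/mol.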